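Look at the two dienes as drawn, `[CH2:4]=[CH:6]/[CH:5]=[CH:3]\OC` and `[CH2:4]=[CH:6]/[CH:5]=[CH:3]\Cl`, each facing the same unsaturated aldehyde, `[CH2:2]=[CH:8]C=O`. What differs between them? Only the group on C3: a methoxy group in one member, a chlorine atom in the other. Where does that group sit relative to the reacting atoms? Directly on one of them. C3 is one end of the diene and C4 is the other; C3-C8 forms at one end and C4-C2 forms at the other. Meanwhile C6-C5 rises to a double bond, while C4-C6, C5-C3 and C2-C8 each drop to a single bond. You can also see the aldehyde group on C8, the atom that C3 must bond to.

What would you guess with only the drawings in hand? From the structures one would expect the two groups to differ in the electronic push they give the diene. The forecaster reasoned that a methoxy group on C3 would be a strong lone-pair donor into the conjugated system. It thought that this push would strengthen the charge transfer to the dienophile. The forecaster judged a chloro group to be a much weaker donor, with tightly held lone pairs and an inductive pull that would drain the diene. The forecaster concluded that the methoxy member would have the lower barrier and that a clear gap would separate the two.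

What follows is electronic energy at ωB97M-V/def2-TZVP on geometries from B3LYP-D3(BJ)/def2-SVP in the gas phase wherever nothing else is named, with each barrier counted from the separated molecules. The blind forecast that the methoxy member would have the lower barrier holds: the barrier in electronic energy above the separated molecules at ωB97M-V/def2-TZVP//B3LYP-D3(BJ)/def2-SVP in the gas phase for the chloro member, 22.3 kcal/mol, is higher than that for the methoxy member, 18.2 kcal/mol. As to the size of the gap, the blind forecast of 3.5 kcal/mol for the gap by which the methoxy member would lie below the other, both barriers taken in electronic energy above the separated molecules at ωB97M-V/def2-TZVP//B3LYP-D3(BJ)/def2-SVP in the gas phase, came out 0.6 kcal/mol too small, which counts as a hit. Read from one member to the other, the barrier in electronic energy above the separated molecules at ωB97M-V/def2-TZVP//B3LYP-D3(BJ)/def2-SVP in the gas phase of the chloro member lies 4.1 kcal/mol above that of the methoxy member.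

Now open each transition state. Charges are IAO charges and bond orders are Wiberg bond orders in the IAO basis, at B3LYP-D3(BJ)/def2-SVP. The group stands on C3. The bond to ask about next is C3-C8. What do you find there? C3-C8 at the transition state of the methoxy member, 2.75 Å, is longer than that bond at the transition state of the chloro member, 2.55 Å. Then go to the other end of the diene: C4-C2 at the transition state of the methoxy member, 1.96 Å, is shorter than that bond at the transition state of the chloro member, 2.03 Å. What charge sits on C3? The charge on C3 at the transition state of the chloro member, -0.14 e, is more negative than that at the transition state of the methoxy member, 0.09 e. And on C8? The charge on C8 at the transition state of the methoxy member, -0.23 e, is more negative than that at the transition state of the chloro member, -0.19 e. At the other end, the two members are about the same in the charge on C4 and the charge on C2, all at the transition state.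

How evenly do the bonds change within each member? At the transition state of the methoxy member, C3-C8 is less advanced than C4-C2, and at the transition state of the chloro member, C4-C2 is further along than C3-C8. Where on the path do these saddle points stand? The transition state is early in both members. And where does each member end up? The reaction energy in electronic energy between the separate, relaxed molecules of the two sides at ωB97M-V/def2-TZVP//B3LYP-D3(BJ)/def2-SVP in the gas phase for the chloro member, -45.5 kcal/mol, is lower than that for the methoxy member, -42.2 kcal/mol.

Does the C4-C2 distance at the transition state go along with the barrier here?

In this pair the lower barrier in electronic energy above the separated molecules at ωB97M-V/def2-TZVP//B3LYP-D3(BJ)/def2-SVP in the gas phase goes with the shorter C4-C2 distance at the transition state.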